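The question is how high the barrier of the step `c1(O)c(CN2CCC(CC2)Cc2ccccc2)cc([c:2]c1OC[CH:5]=[CH2:4])CC=C>>c1cc(CC2CCN(Cc3c(c4[c:2](c(c3)CC=C)[C@@H:5]([CH2:4])CO4)O)CC2)ccc1` stands and how long the forming bond C5-C2 is at its transition state. C2 is a ring carbon with an open valence, flanked by the ring carbon that bears the allyloxy group and the ring carbon that bears the other allyl group. The hydroxyl and aminomethyl groups sit on other ring carbons, away from C2. C5 is the inner alkene carbon of the allyloxy group, bonded to the terminal methylene C4 and to the methylene on the ether oxygen. One bond forms, C5-C2, and C4-C5 drops to a single bond. In the product the open valence sits on C4.

The step is a closure of a five-membered ring by an aryl radical at an allyl group.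

The forecaster reasoned that the aryl radical would be highly reactive and that the new bond would be strong. It concluded that so favourable a closure should have an early transition state and a small barrier. It reasoned that the needed rotation of the allyl group should keep some barrier in place. The forecaster thought that an early transition state should leave C5-C2 long.

The alkene bond shows C4-C5 of length 1.32 Å at the start of the path. Then come C5-C2 at 2.32 Å in the transition state and C4-C5 at 1.34 Å in the transition state. On the forming bond, the guess of 2.31 Å for C5-C2 turned out 0.01 Å too short. The closed ring shows C5-C2 at 1.53 Å in the path's last minimum and C4-C5 at 1.48 Å at the end of the path.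

Now the height. The zero is the minimum on the reactant side, in gas-phase electronic energy. Behind energies and geometries stands the neural network potential OrbMol v2. The calculation finds a 2.5 kcal/mol barrier. The blind guess of 6.0 kcal/mol for the barrier turned out 3.5 kcal/mol too high. The ring closure comes with a reaction energy of -34.2 kcal/mol, from one end of the path to the other. The barrier comes from one starting conformer. The potential aims to copy ωB97M-V/def2-TZVPD.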